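`[CH:8]#[N+:3][O-:6].N#CC[N:5]=[CH2:1]>>N#CC[N:5]1[CH:8]=[N:3][O:6][CH2:1]1`

`Br[C:8]#[N+:3][O-:6].N#CC[N:5]=[CH2:1]>>N#CC[N:5]1[C:8](Br)=[N:3][O:6][CH2:1]1`

Read from left to right, both reactions drawn here are of one class: each is a 1,3-dipolar cycloaddition of a nitrile oxide to an imine.

The hydrogen member and the bromo member share one imine: a methylene end, C1, double-bonded to N5, with a cyanomethyl group on N5 that stays untouched. The partner in each is a nitrile oxide, a chain of C8, N3 and O6 with a triple bond C8-N3, a formal positive charge on N3 and a formal negative charge on O6. Two bonds form in both reactions: C8-N5 and O6-C1. No bond breaks as drawn; N5-C1 drops to a single bond, and C8-N3 is drawn as a double bond in the product. The one change between the members lies on C8: the hydrogen member has a hydrogen atom there, the bromo member a bromine atom. This group sits directly on an atom that takes on a new bond, C8-N5. Each product is a five-membered ring of C1, N5, C8, N3 and O6, with the cyanomethyl group on N5 and the varied group on C8.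

Both members' barriers are counted from the separated molecules; no lower barrier is named where the two lie within 1.0 kcal/mol; every barrier below is an electronic energy in the gas phase; each structure is the one optimised at B3LYP-D3(BJ)/def2-SVP, whatever the level of its energy.

At B3LYP-D3(BJ)/def2-SVP one finds a barrier of 8.4 kcal/mol for the hydrogen member and of 6.5 kcal/mol for the bromo member; the gap is 1.9 kcal/mol, and the lower barrier is the bromo member's.

For the hydrogen member the barrier at B3LYP-D3(BJ)/def2-TZVP is 10.4 kcal/mol, for the bromo member it is 8.8 kcal/mol, a gap of 1.6 kcal/mol with the bromo member as the lower.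

The barriers move by +2.0 kcal/mol for the hydrogen member and by +2.3 kcal/mol for the bromo member between B3LYP-D3(BJ)/def2-SVP and B3LYP-D3(BJ)/def2-TZVP; the gap between the two, counted as the bromo member's barrier less the hydrogen member's, changes from -1.9 kcal/mol to -1.6 kcal/mol, by 0.3 kcal/mol.

For the 70 pairs counted in this class, which 61 reactions make up, 3.1 kcal/mol is the median size of a barrier's move and 0.6 kcal/mol that of a gap's; eight of ten gaps move by 1.1 kcal/mol or less; of the 59 pairs whose gap is called at B3LYP-D3(BJ)/def2-SVP, the order is kept at B3LYP-D3(BJ)/def2-TZVP by 51, turned round by none and too close to call for 8; this pair is among those counted.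

Should a further pair of this class come up, take the gap at B3LYP-D3(BJ)/def2-SVP as the estimate of the gap at B3LYP-D3(BJ)/def2-TZVP, usually to within 1.1 kcal/mol; against a gap's 0.6 kcal/mol, a barrier's own median move is 3.1 kcal/mol: twice as much or more; how true either level is lies outside these numbers.

The gap of this pair moves by 0.3 kcal/mol, which lies within the 1.1 kcal/mol of eight in ten; the pair's order holds: the bromo member has the lower barrier at B3LYP-D3(BJ)/def2-SVP and at B3LYP-D3(BJ)/def2-TZVP.

How often such an estimate holds was counted on some computed cases of the class; for further cases it may hold less often.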